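The groups around the reacting atoms can be read straight from the drawing: `COC(=O)O[C:6](=[CH2:9])[CH2:2][O:4][C:8](C)=[S:3]>>COC(=O)O[C:6]([CH2:9][S:3][C:8](C)=[O:4])=[CH2:2]`. As drawn, from left to right, this step is a [3,3] rearrangement of an O-allylic thiono compound to the S-allylic thiolo compound, drawn as one step.

In the reactant, `[CH2:9]=[C:6]([CH2:2][O:4][C:8](C)=[S:3])OC(=O)OC`, C6 carries the methyl carbonate group through an oxygen atom and stands in a double bond to the methylene carbon C9. Its other neighbour is the methylene carbon C2, which holds O4. O4 links C2 to the thiocarbonyl carbon C8, and C8 carries a methyl group and the doubly bonded sulfur S3. In the product, `[CH2:2]=[C:6]([CH2:9][S:3][C:8](C)=[O:4])OC(=O)OC`, the methylene carbon C9 holds S3, and S3 links C9 to C8. C8 is now an acetyl carbon, with its methyl group and with O4 as its carbonyl oxygen. C2 is now the methylene end of the alkene at C6, and the methyl carbonate group sits on that alkene carbon. The new bond is S3-C9, between the sulfur and the carbon that was the alkene end in the reactant. The bond that is gone is O4-C2. On the acetyl side, C8-O4 rises to a double bond and S3-C8 drops to a single bond. On the alkene side, C2-C6 rises to a double bond and C6-C9 drops to a single bond.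

All energies are electronic energies in the gas phase; both levels are run on one set of geometries, from B3LYP-D3(BJ)/def2-SVP; a reaction energy is the difference between the reactant and the product, each at its lowest located minimum. The reaction energy of this step is -14.5 kcal/mol at B3LYP-D3(BJ)/def2-SVP, -15.3 kcal/mol at ωB97M-V/def2-TZVP: the reaction energy shifts by -0.8 kcal/mol. Among the 344 steps counted for this class, the shift has a median of -1.3 kcal/mol, eight of ten from -1.9 kcal/mol to -0.8 kcal/mol; this step is among those counted and lies at the upper end of that span. As to a further step of the class, the estimate of the reaction energy at ωB97M-V/def2-TZVP is the value at B3LYP-D3(BJ)/def2-SVP less 1.3 kcal/mol, allowing 0.6 kcal/mol, as far as that span reaches from the median; it is the shift's spread that the margin measures: how near either level comes to the true value is another matter. Worked on this step, -14.5 kcal/mol less 1.3 kcal/mol makes -15.8 kcal/mol; at ωB97M-V/def2-TZVP the calculation gives -15.3 kcal/mol, 0.5 kcal/mol away, inside the margin.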